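In `Cc1ccc(C[CH:9]=[O+:6][BH-:3](C)C)cc1>>Cc1ccc(C[CH2:9][O:6][B:3](C)C)cc1` the bond H3-C9 has to be made and the bond B3-H3 has to be broken. These are the two bonds that form or break, so H3 is the one atom that changes its partner, and the rest of the skeleton stays connected as drawn. Both sides hold the same atoms, and no second molecule takes part: this is a shift of one hydrogen inside a single molecule.

The left side can be read atom by atom. A six-membered carbon ring carries a methyl group and, para to it, a methylene group, and that methylene group is bonded to C9. C9 carries one hydrogen and a double bond to O6. O6 is also bonded to B3 and bears a formal positive charge. B3 carries H3 and two methyl groups besides O6, four bonds in all, and bears a formal negative charge.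

The right side shows what has to happen. C9 now carries two hydrogens, one of them the former H3, and C9-O6 drops to a single bond. O6 has two single bonds, one to C9 and one to B3. B3 keeps O6 and its two methyl groups, three bonds in all, and both formal charges are gone. B3-O6 is drawn as a single bond on both sides. B3 and C9 are both bonded to O6, so H3 passes between two neighbours of the same oxygen atom. No bond of the six-membered ring changes.

How high is the saddle point that H3 has to cross on its way from B3 to C9?

Energies are electronic, at B3LYP-D3(BJ)/def2-SVP; the barrier is counted from the minimum at the reactant end of the path; each number in a solvent rests on single points at the gas-phase geometries and is set against the gas phase; 0.5 kcal/mol or less counts as about the same. The calculation gives this hydrogen shift a barrier of 11.1 kcal/mol in the gas phase. For acetonitrile, the conductor-like model raises the barrier by 1.5 kcal/mol; SMD raises it by 2.0 kcal/mol. For toluene, the conductor-like model raises the barrier by 0.8 kcal/mol; SMD raises it by 0.8 kcal/mol. Acetonitrile leaves the barrier 0.7 kcal/mol above where toluene leaves it, both in the conductor-like model. Charges are IAO charges. The named atoms are H3, the hydrogen drawn on boron, B3, the boron atom, O6, the oxygen atom between boron and carbon, and C9, the carbon atom bonded to that oxygen, and the bonds that change at them are H3-C9, B3-H3, C9-O6 and B3-O6. The named atoms bear 0.22 e more charge, whatever its sign, at the transition state than at the reactant end of the path. In every 100 steps computed alike whose named atoms bear over 0.10 e more charge, signs aside, at the transition state, acetonitrile in the conductor-like model lowers the barrier in 62, raises it in 17 and leaves it about the same in 21: this step belongs to the 17 with the higher barrier; in SMD acetonitrile raises this step's barrier.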